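`C=CC[N:6]=[N+:1]=[N-:5].CC(=O)[C:4]#[CH:8]`

We have an allyl group on N6, at one end of the three-nitrogen chain, with N5 at the other end and N1 between them. On the partner, C4 of the triple bond carries an acetyl group and C8 carries a hydrogen. Here is the step as drawn: `C=CC[N:6]=[N+:1]=[N-:5].CC(=O)[C:4]#[CH:8]>>C=CC[n:6]1[n:1][n:5][cH:8][c:4]1C(C)=O`. As drawn, from left to right, this step is a 1,3-dipolar cycloaddition of an azide to an alkyne.

N6-C4 forms and N5-C8 forms. The drawn product is a five-membered ring of three nitrogens and two carbons. The allyl group stays on N6, and the acetyl group stays on the neighbouring C4.

We now look for the saddle point between these two ends. The saddle point and the minima on both sides are those optimised at B3LYP-D3(BJ)/def2-SVP, and every other level here is a single point on those structures. Two questions stand on the board. How high is this barrier at the geometry's own level, and what does each of the other levels give for the same saddle point? One convention before the numbers: unless something else is named, an energy here is an electronic energy at B3LYP-D3(BJ)/def2-SVP in the gas phase and a barrier is counted from the separated molecules.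

The optimised saddle point carries a 9.7 kcal/mol barrier at B3LYP-D3(BJ)/def2-SVP in the gas phase, in electronic energy, above the separated molecules. The next single point on those structures gives a 16.0 kcal/mol barrier at B3LYP/def2-SVP//B3LYP-D3(BJ)/def2-SVP in the gas phase, in electronic energy, above the separated molecules. Then comes another functional on the same basis set, with a 13.7 kcal/mol barrier at ωB97X-D/def2-SVP//B3LYP-D3(BJ)/def2-SVP in the gas phase, in electronic energy, above the separated molecules. That functional on a different basis set carries a 16.1 kcal/mol barrier at ωB97X-D/6-311+G(d,p)//B3LYP-D3(BJ)/def2-SVP in the gas phase, in electronic energy, above the separated molecules. Last in our row stands an 18.2 kcal/mol barrier at M06-2X/def2-TZVP//B3LYP-D3(BJ)/def2-SVP in the gas phase, in electronic energy, above the separated molecules.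

Now the product end of the path, in the same order of levels. We start from a -81.6 kcal/mol reaction energy at B3LYP-D3(BJ)/def2-SVP in the gas phase, in electronic energy, between the separate, relaxed molecules of the two sides. Next on the board we write a -74.9 kcal/mol reaction energy at B3LYP/def2-SVP//B3LYP-D3(BJ)/def2-SVP in the gas phase, in electronic energy, between the separate, relaxed molecules of the two sides. Then comes a -87.9 kcal/mol reaction energy at ωB97X-D/def2-SVP//B3LYP-D3(BJ)/def2-SVP in the gas phase, in electronic energy, between the separate, relaxed molecules of the two sides. After that we have a -81.1 kcal/mol reaction energy at ωB97X-D/6-311+G(d,p)//B3LYP-D3(BJ)/def2-SVP in the gas phase, in electronic energy, between the separate, relaxed molecules of the two sides. The row closes with a -77.5 kcal/mol reaction energy at M06-2X/def2-TZVP//B3LYP-D3(BJ)/def2-SVP in the gas phase, in electronic energy, between the separate, relaxed molecules of the two sides.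

Back to the barrier, and now we set each level against the geometry's own. What does the dispersion term do at this saddle point? At B3LYP-D3(BJ)/def2-SVP, in electronic energy, the D3(BJ) dispersion term lowers the barrier, counted from the separated molecules, by 6.3 kcal/mol. Next, going from B3LYP-D3(BJ)/def2-SVP to ωB97X-D/def2-SVP//B3LYP-D3(BJ)/def2-SVP, in electronic energy in the gas phase, raises the barrier, counted from the separated molecules, by 4.0 kcal/mol. Then, going from B3LYP-D3(BJ)/def2-SVP to ωB97X-D/6-311+G(d,p)//B3LYP-D3(BJ)/def2-SVP, in electronic energy in the gas phase, raises the barrier, counted from the separated molecules, by 6.4 kcal/mol. Last, going from B3LYP-D3(BJ)/def2-SVP to M06-2X/def2-TZVP//B3LYP-D3(BJ)/def2-SVP, in electronic energy in the gas phase, raises the barrier, counted from the separated molecules, by 8.5 kcal/mol.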